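`N#CC[C:2](CC#N)=[C:7]=O.[CH:1]#[CH:8]>>N#CC[C:2]1(CC#N)[C:7](=O)[CH:1]=[CH:8]1`

`COC[C:2](COC)=[C:7]=O.[CH:1]#[CH:8]>>COC[C:2]1(COC)[C:7](=O)[CH:1]=[CH:8]1`

Read from left to right, both reactions drawn here are of one class: each is a [2+2] cycloaddition of a ketene with an alkyne to a cyclobutenone.

One thing differs between the two structures: the cyanomethyl member carries two cyanomethyl groups on C2 of the ketene, and the methoxymethyl member carries two methoxymethyl groups there. The rest of the drawing is the same for both. Each ketene has a chain of three atoms, C2, C7 and the oxygen, with C2 double-bonded to C7 and C7 double-bonded to the oxygen. The partner in both reactions is acetylene, with C1 triple-bonded to C8 and one hydrogen on each. Two new bonds form: C2-C8 and C7-C1. C2-C7 drops to a single bond, and C1-C8 drops to a double bond. The changed groups sit right on C2, an atom that gains a bond. Each is joined to C2 through a methylene carbon, and the cyano group or the methoxy group stands on that methylene. C7 bears no such group. Each product is a cyclobutenone, a four-membered carbon ring with a ketone and one ring double bond. In it, C2 is a ring carbon with four single bonds, lying between the carbonyl carbon C7 and the alkene carbon C8, and it holds both groups.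

Either member's barrier starts from the separated molecules; the barriers are given in electronic energy, all of them at B3LYP-D3(BJ)/def2-SVP; at 1.0 kcal/mol or less a gap counts as too close to call; one set of geometries, from the gas phase, serves both media. In the gas phase, the cyanomethyl member has a barrier of 20.5 kcal/mol and the methoxymethyl member one of 27.9 kcal/mol, a gap of 7.4 kcal/mol with the cyanomethyl member as the lower. For the cyanomethyl member the barrier in a conductor-like polarizable continuum model of toluene is 20.3 kcal/mol, for the methoxymethyl member it is 26.9 kcal/mol; the gap is 6.6 kcal/mol, and the lower barrier is the cyanomethyl member's. Set against the gas phase, the conductor-like model of toluene moves the cyanomethyl member's barrier by -0.2 kcal/mol and the methoxymethyl member's by -1.0 kcal/mol; the methoxymethyl member's barrier less the cyanomethyl member's makes a gap of +7.4 kcal/mol before the change and of +6.6 kcal/mol after, a move of 0.8 kcal/mol. Among 60 counted pairs that 53 reactions of the class form, a gap moves by 0.3 kcal/mol in the median where a barrier moves by 0.9 kcal/mol (sizes alone), and by 0.8 kcal/mol or less in eight pairs of ten; where the gap is called in the gas phase, in 50 pairs, the order holds in the conductor-like model of toluene in 49, turns in none and is too close to call in 1; this pair is one of those counted. For a further pair of this class, carry the gap over from the gas phase to the conductor-like model of toluene unchanged and allow 0.8 kcal/mol, which covers eight cases of ten; against a gap's 0.3 kcal/mol, a barrier's own median move is 0.9 kcal/mol: twice as much or more; what is counted is what the change of medium does to a pair's gap, not the error of the continuum model. This pair's own move of the gap, 0.8 kcal/mol, lies within the 0.8 kcal/mol that covers eight cases of ten; the pair's order holds: the cyanomethyl member has the lower barrier in the gas phase and in the conductor-like model of toluene.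

How often such an estimate holds was counted on some computed cases of the class; for further cases it may hold less often.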